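Start at the reactant end of the path, before any bond has started to change. The step in full is `C/[C:8]([N:7]=[N+:3]=[N-:1])=[N:5]\c1cccc(Cl)c1>>C[c:8]1[n:7][n:3][n:1][n:5]1-c1cccc(Cl)c1`. I read the left side atom by atom. C8 carries a methyl group. C8 is double-bonded to N5, and N5 carries a phenyl ring with a chlorine at the meta position. C8 also carries a chain of three nitrogens, N7, N3 and N1. N3 has the formal plus charge and N1, the free end of the chain, has the formal minus charge. N5 and N1 share no bond on this side.

Now the right side. It has a five-membered ring of four nitrogens and one carbon. I walk round it: C8, N7, N3, N1, N5, and back to C8. The methyl group is still on C8, and the chlorophenyl ring is still on N5. The same atoms stand on both sides of the arrow.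

I compare the two sides. No bond breaks outright. N5-N1 is the one new bond, and it closes the ring.

The step drawn here, read from left to right, is an azide-tetrazole ring closure.

More bonds belong to the change, and I want them on my list. The charges are IAO charges and the bond orders are of Wiberg's kind, in the IAO basis. By these orders, C8-N7 goes up, and N5-C8 and N3-N1 go down. In the drawing, with the new ring in its Kekulé form, N3-N1 is double on both sides, and N7-N3 drops from double to single.

That settles the bookkeeping. What is still open? Where on the path does the transition state lie? How high is it? In how many stages do the bonds change? Where does the new bond stand in its own change? I take these one at a time.

I need a convention for the energies. Energies are given in electronic energy at B3LYP-D3(BJ)/def2-SVP in the gas phase, unless something else is named, and a barrier is counted from the minimum at the reactant end of the path.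

I go onto the path and keep my eye on the gap between N5 and N1, the atoms of the new bond. 1% into the stretch of the path in which the bonds change, the electronic energy at B3LYP-D3(BJ)/def2-SVP in the gas phase stands at 11.0 kcal/mol above the minimum at the reactant end of the path; N5-N1 is 2.50 Å long (bond order 0.11).

Where does the top of the climb lie? The transition state comes at 34% of the stretch of the path in which the bonds change. I look at the same gap up there. 34% into the stretch of the path in which the bonds change, the electronic energy at B3LYP-D3(BJ)/def2-SVP in the gas phase stands at 14.5 kcal/mol above the minimum at the reactant end of the path; N5-N1 is 2.15 Å long (bond order 0.33). Judged by how far the bond changes have come, the transition state is early.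

How high is that top? For its height the calculation gives a barrier of 14.5 kcal/mol in electronic energy above the minimum at the reactant end of the path at B3LYP-D3(BJ)/def2-SVP in the gas phase. Beside it I set a barrier of 15.2 kcal/mol in electronic energy above the minimum at the reactant end of the path at ωB97M-V/def2-TZVP//B3LYP-D3(BJ)/def2-SVP in the gas phase.

Next, the stages. Along the path the bonds change in one stage.

Where does the new bond stand in its own change? N5-N1 reaches half of its change at 59% of the stretch of the path in which the bonds change.

I cross to the other side of the top and look at the gap between N5 and N1 once more. 95% into the stretch of the path in which the bonds change, the electronic energy at B3LYP-D3(BJ)/def2-SVP in the gas phase stands at 3.8 kcal/mol below the minimum at the reactant end of the path; N5-N1 is 1.46 Å long (bond order 1.07).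

The point at 95% of that stretch is not the path's end: its energy stands 7.1 kcal/mol above the minimum at the product end of the path. The whole step comes out with a -10.9 kcal/mol reaction energy in electronic energy between the minima at the two ends of the path at B3LYP-D3(BJ)/def2-SVP in the gas phase.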